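`CC(C)/[CH:5]=[N+:6](\C)[CH2-:9].Cl[C:1]#[CH:2]`

Question: what changes in this ring closure when the group on C5 is isopropyl in one member and acetyl in the other?

The isopropyl member is drawn as `CC(C)/[CH:5]=[N+:6](\C)[CH2-:9].Cl[C:1]#[CH:2]>>CC(C)[C@H:5]1[N:6](C)[CH2:9][CH:2]=[C:1]1Cl`, and the acetyl member as `C/[N+:6]([CH2-:9])=[CH:5]\[C:7](C)=O.Cl[C:1]#[CH:2]>>C[N:6]1[CH2:9][CH:2]=[C:1](Cl)[C@@H:5]1[C:7](C)=O`. In `CC(C)/[CH:5]=[N+:6](\C)[CH2-:9]`, C5 carries the isopropyl group and a double bond to N6, N6 carries a methyl group, and C9 is the negatively charged methylene end. In `Cl[C:1]#[CH:2]`, C1 carries the chlorine and C2 a hydrogen. Two bonds form: C5-C1 and C9-C2. The acetyl group of `C/[N+:6]([CH2-:9])=[CH:5]\[C:7](C)=O` stands on C5 as well, and the rest of the reactants is the same. The varied group therefore sits directly on an atom that gains a bond, and C9 lies across N6 from it.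

What happens to the barrier, and what happens to the two new bonds at the transition state?

For all the energies here, energies are given in electronic energy at ωB97M-V/def2-TZVP//B3LYP-D3(BJ)/def2-SVP in the gas phase and a barrier is counted from the separated molecules, unless something else is named. On the barrier itself, going from the acetyl member to the isopropyl member lowers the barrier in electronic energy above the separated molecules at ωB97M-V/def2-TZVP//B3LYP-D3(BJ)/def2-SVP in the gas phase by 6.2 kcal/mol, from 4.5 kcal/mol to -1.7 kcal/mol.

At the transition state of the isopropyl member, the reacting atoms form a ring of five atoms. That of the acetyl member is s-cis, with the carbonyl oxygen on the same side of its bond to C5 as the double bond C5-N6.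

How long is the new bond on the atom that carries the group? C5-C1 at the transition state of the acetyl member, 2.55 Å, is shorter than that bond at the transition state of the isopropyl member, 2.73 Å. And at the methylene end? C9-C2 at the transition state of the acetyl member, 2.40 Å, is shorter than that bond at the transition state of the isopropyl member, 2.69 Å. Inside each member, the two distances stand side by side: C5-C1 at the transition state of the isopropyl member, 2.73 Å, is longer than C9-C2, 2.69 Å, and C9-C2 at the transition state of the acetyl member, 2.40 Å, is shorter than C5-C1, 2.55 Å.

Bond orders give a second view of the same two bonds, and the bond orders are of Wiberg's kind, in the IAO basis, at B3LYP-D3(BJ)/def2-SVP. In the isopropyl member, C5-C1 stands at 13% of its change in bond order at the transition state of the isopropyl member, and C9-C2 stands at 12% of its change in bond order. In the acetyl member, C5-C1 stands at 18% of its change in bond order at the transition state of the acetyl member, and C9-C2 stands at 22% of its change in bond order. For the methylene end, the share of its change in bond order that C9-C2 has made at the transition state of the acetyl member, 22%, is larger than that at the transition state of the isopropyl member, 12%. Within the members, at the transition state of the isopropyl member, C5-C1 and C9-C2 are about equally far along, and C9-C2 and C5-C1 are about equally far along at the transition state of the acetyl member. As for the place on the path, the transition state is early in both members.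

The step ends in `CC(C)[C@@H]1C(Cl)=CCN1C` and `CC(=O)[C@H]1C(Cl)=CCN1C`, and for these two ends the reaction energy in electronic energy between the separate, relaxed molecules of the two sides at ωB97M-V/def2-TZVP//B3LYP-D3(BJ)/def2-SVP in the gas phase for the isopropyl member, -100.4 kcal/mol, is lower than that for the acetyl member, -80.2 kcal/mol. A second pair of barriers stands beside the first: the barrier in electronic energy above the separated molecules at B3LYP-D3(BJ)/def2-SVP in the gas phase for the acetyl member, 1.1 kcal/mol, is higher than that for the isopropyl member, -4.3 kcal/mol.

Does the C5-C1 distance at the transition state go along with the barrier here?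

In this pair the lower barrier in electronic energy above the separated molecules at ωB97M-V/def2-TZVP//B3LYP-D3(BJ)/def2-SVP in the gas phase goes with the longer C5-C1 distance at the transition state.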